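Start with the groups in `CC(C)/[CH:9]=[S+:2]/[O-:7].C/[CH:6]=[CH:3]/CC#N>>CC(C)[C@@H:9]1[S:2][O:7][C@@H:3](CC#N)[C@@H:6]1C`. On the left, C9 carries an isopropyl group and a hydrogen and is double-bonded to S2. S2 holds the formal positive charge and carries O7, which holds the formal negative one. In the other molecule, C6 and C3 share the double bond. C6 carries a methyl group, and C3 carries a methylene that leads on to the cyano group.

On the right, C9-C6 and O7-C3 are new bonds, and C9, S2, O7, C3 and C6 make up a ring of five members. C9-S2 drops to a single bond, and so does C6-C3. The isopropyl group now stands on the ring carbon bonded to S2, the methyl group on the ring carbon next to it, and the cyanomethyl group on the ring carbon bonded to O7. The step drawn here, read from left to right, is a 1,3-dipolar cycloaddition of a sulfine (a thiocarbonyl oxide) to an alkene. This sulfine has two forms, and this step starts from the one with the larger group on carbon across from the oxygen; its barrier and reaction energy count from that form alone.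

Where do the structures of the path come from? The saddle point and the minima on both sides were optimised at B3LYP-D3(BJ)/def2-SVP, and each further level is a single point on those geometries. At the saddle point the reacting atoms form a ring of five atoms, and the shape is endo, with methyl as the reference group.

How high is the barrier at the geometry's own level, and what is the energy of the whole step? Unless the sentence names something else, read every energy as electronic energy at B3LYP-D3(BJ)/def2-SVP in the gas phase and every barrier as measured from the separated molecules. The calculation finds a barrier that comes to 6.1 kcal/mol above the separated molecules, in electronic energy at B3LYP-D3(BJ)/def2-SVP in the gas phase. For the whole step it arrives at a -45.0 kcal/mol reaction energy between the separate, relaxed molecules of the two sides, in electronic energy at B3LYP-D3(BJ)/def2-SVP in the gas phase.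

What do those two numbers become at M06-2X/6-31G(d)? A single point there yields a barrier that comes to 9.7 kcal/mol above the separated molecules, in electronic energy at M06-2X/6-31G(d)//B3LYP-D3(BJ)/def2-SVP in the gas phase. For the whole step, this single point arrives at a -53.3 kcal/mol reaction energy between the separate, relaxed molecules of the two sides, in electronic energy at M06-2X/6-31G(d)//B3LYP-D3(BJ)/def2-SVP in the gas phase. In electronic energy in the gas phase, the change from B3LYP-D3(BJ)/def2-SVP to M06-2X/6-31G(d)//B3LYP-D3(BJ)/def2-SVP raises the barrier, counted from the separated molecules, by 3.6 kcal/mol.

One question is left: what stands at ωB97X-D/def2-TZVP, which has its own functional and its own basis set? This last single point delivers a barrier that comes to 20.4 kcal/mol above the separated molecules, in electronic energy at ωB97X-D/def2-TZVP//B3LYP-D3(BJ)/def2-SVP in the gas phase. Across the whole step, it comes to a -32.3 kcal/mol reaction energy between the separate, relaxed molecules of the two sides, in electronic energy at ωB97X-D/def2-TZVP//B3LYP-D3(BJ)/def2-SVP in the gas phase. In electronic energy in the gas phase, the change from B3LYP-D3(BJ)/def2-SVP to ωB97X-D/def2-TZVP//B3LYP-D3(BJ)/def2-SVP raises the barrier, counted from the separated molecules, by 14.3 kcal/mol.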